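`C[S@@:2]([CH2:8][CH3:3])=[N:5]C(=O)c1ccc(C(F)(F)F)cc1`

Sulfur S2 carries three things as drawn: a methyl group, an ethyl group attached through its methylene carbon C8, and a double bond to N5. The ethyl chain ends in C3, a methyl carbon, and one of its three hydrogens is named H3. N5 has one substituent besides sulfur, an acyl group: its carbonyl carbon sits directly on N5 and is attached to a benzene ring, with a trifluoromethyl group para to that carbonyl. S2 is a stereocentre, drawn with a defined configuration.

Reaction as drawn: `C[S@@:2]([CH2:8][CH3:3])=[N:5]C(=O)c1ccc(C(F)(F)F)cc1>>[CH2:3]=[CH2:8].C[S:2][NH:5]C(=O)c1ccc(C(F)(F)F)cc1`.

As drawn, from left to right, this step is a syn elimination of a sulfilimine over five centres, the nitrogen taking the beta hydrogen, giving an alkene and a sulfenamide.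

Notes for later: one molecule on the left, two on the right. The reacting atoms are H3, C3, C8, S2 and N5. C8 has two hydrogens besides its bonds to S2 and C3, and C3 has two hydrogens besides H3, so neither carbon of the chain carries a substituent. One bond forms and two break: H3-N5 forms, H3-C3 breaks, C8-S2 breaks. C3-C8 rises to a double bond. The sulfur-nitrogen bond is drawn double on the left and single on the right. New on the right: ethene, with C3 and C8 as its two methylene ends, and a sulfenamide in which N5 now bears the former H3 and S2 now bears the methyl group and N5, with no stereocentre at sulfur.

The two barriers told here count from the reactant at its lowest located minimum; in this class one molecule passes through the saddle point; all at B3LYP-D3(BJ)/def2-SVP, geometries and harmonic frequencies too, as an ideal gas at 298.15 K and 1 atm. To reach a free energy of activation the electronic barrier is corrected for zero-point energy, for thermal enthalpy and, through minus the temperature times its change, for entropy. This step has an electronic barrier of 27.5 kcal/mol; in free energy it stands at 23.0 kcal/mol: a correction of -4.5 kcal/mol. Taken alone the entropy term amounts to -0.5 kcal/mol; with one molecule, translation is kept and rotation nearly so, and what changes is vibration. Over 95 counted steps of the class: a median correction of -3.6 kcal/mol, -4.2 kcal/mol to -3.1 kcal/mol for four in five; this step's correction lies under that range. Once 3.6 kcal/mol was taken off, the electronic barrier came within the margin, 0.6 kcal/mol, of the barrier in free energy in at least four of five counted steps; estimate a further step likewise. Checked on this step itself: 23.9 kcal/mol from the rule, 23.0 kcal/mol from the calculation, a distance of 0.9 kcal/mol, outside the margin. On the same geometries the more reliable ωB97M-V/def2-TZVP gives this step an electronic barrier of 37.2 kcal/mol.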